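`[CH2:8]=[N+:6]=[N-:2].Brc1ccc(C[C:3]#[CH:5])cc1`

Begin with the ring, everyone: at the saddle point the reacting atoms form a ring of five, C8, N6, N2, C5 and C3, and you can find each of them in the step as drawn: `[CH2:8]=[N+:6]=[N-:2].Brc1ccc(C[C:3]#[CH:5])cc1>>Brc1ccc(C[C:3]2=[CH:5][N:2]=[N:6][CH2:8]2)cc1`. As drawn, from left to right, this step is a 1,3-dipolar cycloaddition of a diazo compound to an alkyne.

What do you see on the left? One molecule is a chain of three atoms, C8, N6 and N2, with a formal positive charge on N6 and a formal negative charge on N2. The other has a triple bond between C3 and C5. C5 carries a hydrogen, and C3 is joined through a methylene group to a benzene ring bearing bromine. And on the right? The two molecules have become one, and the product as drawn contains a new five-membered ring. Which bonds must change? Two new bonds form, C8-C3 and N2-C5. C3-C5 is triple on the left and double on the right, and C8-N6 is double on the left and single on the right.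

Three questions are open. How high is the saddle point? How much energy lies between the two sides? And how far do those numbers differ from level to level?

The saddle point and the minima on both sides were optimised at B3LYP-D3(BJ)/def2-SVP, and every other level here is a single point on those structures. Now we need energies. The level is B3LYP-D3(BJ)/def2-SVP in the gas phase, the energies are given in electronic energy and a barrier is counted from the separated molecules, unless something else is named. For the climb to the saddle point, the calculation arrives at a barrier that comes to 13.1 kcal/mol in electronic energy above the separated molecules at B3LYP-D3(BJ)/def2-SVP in the gas phase. Alongside stands a reaction energy of -55.1 kcal/mol in electronic energy between the separate, relaxed molecules of the two sides at B3LYP-D3(BJ)/def2-SVP in the gas phase.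

Take B3LYP/def2-SVP next. Here you meet a barrier that comes to 19.4 kcal/mol in electronic energy above the separated molecules at B3LYP/def2-SVP//B3LYP-D3(BJ)/def2-SVP in the gas phase. Alongside stands a reaction energy of -49.5 kcal/mol in electronic energy between the separate, relaxed molecules of the two sides at B3LYP/def2-SVP//B3LYP-D3(BJ)/def2-SVP in the gas phase. With B3LYP-D3(BJ)/def2-SVP as the reference, B3LYP/def2-SVP//B3LYP-D3(BJ)/def2-SVP gives a barrier, counted from the separated molecules, that is 6.3 kcal/mol higher, in electronic energy in the gas phase.

What about ωB97X-D/def2-SVP? You get a barrier that comes to 15.9 kcal/mol in electronic energy above the separated molecules at ωB97X-D/def2-SVP//B3LYP-D3(BJ)/def2-SVP in the gas phase. Alongside stands a reaction energy of -60.9 kcal/mol in electronic energy between the separate, relaxed molecules of the two sides at ωB97X-D/def2-SVP//B3LYP-D3(BJ)/def2-SVP in the gas phase. With B3LYP-D3(BJ)/def2-SVP as the reference, ωB97X-D/def2-SVP//B3LYP-D3(BJ)/def2-SVP gives a barrier, counted from the separated molecules, that is 2.8 kcal/mol higher, in electronic energy in the gas phase.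

Now keep that name and take the other basis set, ωB97X-D/def2-TZVP. The calculation has a barrier that comes to 18.4 kcal/mol in electronic energy above the separated molecules at ωB97X-D/def2-TZVP//B3LYP-D3(BJ)/def2-SVP in the gas phase. Alongside stands a reaction energy of -56.2 kcal/mol in electronic energy between the separate, relaxed molecules of the two sides at ωB97X-D/def2-TZVP//B3LYP-D3(BJ)/def2-SVP in the gas phase. With B3LYP-D3(BJ)/def2-SVP as the reference, ωB97X-D/def2-TZVP//B3LYP-D3(BJ)/def2-SVP gives a barrier, counted from the separated molecules, that is 5.3 kcal/mol higher, in electronic energy in the gas phase.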